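`C[C:2]1=[CH:5][CH:3]=[C:7](c2ccccc2F)[CH2:8][S:4](=O)(=O)[CH2:1]1>>C[C:2](/[CH:5]=[CH:3]\[C:7](c1ccccc1F)=[CH2:8])=[CH2:1].O=[S:4]=O`

`C[C:2]1=[CH:5][CH:3]=[C:7](c2cc(F)cc(F)c2)[CH2:8][S:4](=O)(=O)[CH2:1]1>>C[C:2](/[CH:5]=[CH:3]\[C:7](c1cc(F)cc(F)c1)=[CH2:8])=[CH2:1].O=[S:4]=O`

The two reactions shown share their class: either one, taken from left to right as drawn, is a cheletropic loss of sulfur dioxide from a 2,7-dihydrothiepine 1,1-dioxide to a hexa-1,3,5-triene whose middle double bond is cis along the chain.

The two reactions differ in one group, the aryl group: it is 2-fluorophenyl in the 2-fluorophenyl member and 3,5-difluorophenyl in the 3,5-difluorophenyl member. On the left-hand side of each stands a single molecule, a seven-membered ring of C1, C2, C5, C3, C7, C8 and S4, in which S4 carries two oxygens. On the right-hand side stand two molecules: sulfur dioxide, made up of S4 and those two oxygens, and an open chain that runs C1, C2, C5, C3, C7, C8. The same bonds change in both members. C8-S4 and C1-S4 break, and the right-hand side has no bond between sulfur and carbon. Each of C8-C7, C3-C5 and C2-C1 rises to a double bond; each of C7-C3 and C5-C2 drops to a single bond. The aryl group sits directly on C7, an atom whose bonds change, on both sides of the reaction: in the ring between C3 and C8, and in the chain with its double bond to C8. Its fluorines stand further off, on aryl carbons: one ortho to the bond to C7 in the 2-fluorophenyl member, two meta to that bond in the 3,5-difluorophenyl member.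

In the solvent model no structure is relaxed again: reactants and products stand as optimised in the gas phase; what is compared throughout is the electronic reaction energy at B3LYP-D3(BJ)/def2-SVP; lower means further towards the negative; at 1.0 kcal/mol or less apart, two reaction energies are too close to call; both reaction energies are defined alike: the difference between the separate, relaxed molecules of the two sides, with the left-hand side subtracted. In the gas phase the 2-fluorophenyl member shows a reaction energy of 21.0 kcal/mol, the 3,5-difluorophenyl member one of 22.1 kcal/mol: the 2-fluorophenyl member is lower in reaction energy by 1.1 kcal/mol. The reaction energies in a conductor-like polarizable continuum model of acetonitrile are 24.0 kcal/mol (the 2-fluorophenyl member) and 24.7 kcal/mol (the 3,5-difluorophenyl member); neither is named as the lower, since 0.7 kcal/mol is too close to call. The difference, the 3,5-difluorophenyl member's reaction energy less the 2-fluorophenyl member's, is itself a reaction energy: that of a formal exchange, the 3,5-difluorophenyl member's reaction run forwards and the 2-fluorophenyl member's run backwards. The step from the gas phase to the conductor-like model of acetonitrile changes the reaction energy of the 2-fluorophenyl member by +3.0 kcal/mol and that of the 3,5-difluorophenyl member by +2.6 kcal/mol; that takes the difference from +1.1 kcal/mol to +0.7 kcal/mol: a change of 0.4 kcal/mol. From 92 reactions of this class 128 pairs were formed and counted: a pair's difference changes by a median of 0.4 kcal/mol, against 3.0 kcal/mol for a reaction energy alone, both as sizes; in eight pairs out of ten the change is 0.7 kcal/mol or less; of 82 pairs with a lower member in the gas phase, that member is still the lower in the conductor-like model of acetonitrile in 70, the other one in none, and the call is too close in 12; this pair was itself counted. Looking ahead to the next pair of this class, the difference in the gas phase serves as the estimate in the conductor-like model of acetonitrile, to within 0.7 kcal/mol eight times out of ten; in 70 of the 82 ranked pairs the lower member stays the same; for a single reaction energy the median shift is 3.0 kcal/mol, two times the difference's 0.4 kcal/mol or more; the counts compare one setting with the other and give no verdict on the continuum model. Carried over unchanged, this pair's difference would be off by 0.4 kcal/mol, within the 0.7 kcal/mol allowed; in the gas phase the lower reaction energy belongs to the 2-fluorophenyl member; in the conductor-like model of acetonitrile the call is too close.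

How often such an estimate holds was counted on some computed cases of the class; for further cases it may hold less often.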